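Notes to self on the ketene and aldehyde pair. Start with what is drawn. `C[CH:7]=[C:6]=O` has a methyl group and a hydrogen on C7, and C7 is double-bonded to C6, which carries the ketene oxygen. `N#Cc1cccc([CH:5]=[O:1])c1` has C5 attached straight to a benzene ring, with O1 double-bonded to C5. A cyano group stands meta to that aldehyde group on the ring.

Which bonds change can be read off the two sides: C7-C5 forms and C6-O1 forms, so a ring closes. C7-C6 drops to a single bond, and C5-O1 drops to a single bond. The labelled step is `C[CH:7]=[C:6]=O.N#Cc1cccc([CH:5]=[O:1])c1>>C[C@@H:7]1[C:6](=O)[O:1][C@H:5]1c1cccc(C#N)c1`. The product is a lactone with a four-membered ring, made of one oxygen and three carbons.

Here is the fork. Both paths make the same two bonds, and they go by the names of their products. The trans lactone path ends in `C[C@@H:7]1[C:6](=O)[O:1][C@H:5]1c1cccc(C#N)c1`, and the cis lactone path ends in `C[C@H:7]1[C:6](=O)[O:1][C@H:5]1c1cccc(C#N)c1`. Both products carry the same groups on the same atoms; what separates them is the arrangement of the methyl on C7 relative to the aryl ring on C5.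

Now the forecast made from the structures alone. The forecaster pictured the methyl turned either toward or away from the aryl ring as the molecules approach. It reasoned that the arrangement with both groups on the same side would keep the methyl away from the developing carbonyl and the lone pair on the aldehyde oxygen. The forecaster thought that the aryl ring could also interact favorably with the ketene. The forecaster judged that the penalty for the cis arrangement would be small for a methyl group. The forecaster reasoned that the trans approach would lose that favorable alignment. The forecaster expected that the cis lactone would form over the lower barrier and that the trans lactone would have the higher one.

Energies are given in electronic energy at ωB97M-V/def2-TZVP//B3LYP-D3(BJ)/def2-SVP in the gas phase, unless something else is named, and a barrier is counted from the separated molecules. The blind forecast that the cis lactone path would have the lower barrier does not hold: the barrier in electronic energy above the separated molecules at ωB97M-V/def2-TZVP//B3LYP-D3(BJ)/def2-SVP in the gas phase on the cis lactone path, 24.0 kcal/mol, and that on the trans lactone path, 23.0 kcal/mol, are about the same.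

Next, the geometry of each path at its top. Bond orders are Wiberg bond orders in the IAO basis and charges are IAO charges, at B3LYP-D3(BJ)/def2-SVP. The trans lactone path reaches a structure with lengths of 2.55 Å for C7-C5 and 1.64 Å for C6-O1 at the transition state of the trans lactone path. C6-O1 is further along than C7-C5 at the transition state of the trans lactone path, and the transition state of the trans lactone path is central. Turning to the cis lactone path, the optimised structure has lengths of 2.45 Å for C7-C5 and 1.71 Å for C6-O1 at the transition state of the cis lactone path. At the transition state of the cis lactone path, C6-O1 is further along than C7-C5, and the transition state of the cis lactone path is early.

With both structures in hand, the barriers go side by side: the barrier in electronic energy above the separated molecules at ωB97M-V/def2-TZVP//B3LYP-D3(BJ)/def2-SVP in the gas phase of the trans lactone path and that of the cis lactone path lie 1.0 kcal/mol apart, which counts as about the same. The trans lactone path and the cis lactone path lie too close to name a winner.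

Where do the two transition states differ? Take the forming bonds one at a time. For the carbon-carbon bond, C7-C5 at the transition state of the trans lactone path, 2.55 Å, is longer than that bond at the transition state of the cis lactone path, 2.45 Å. For the carbon-oxygen bond, C6-O1 at the transition state of the cis lactone path, 1.71 Å, is longer than that bond at the transition state of the trans lactone path, 1.64 Å. The charges come next, atom by atom, starting at the aldehyde oxygen: the charge on O1 at the transition state of the cis lactone path, -0.39 e, is more negative than that at the transition state of the trans lactone path, -0.33 e. At the aldehyde carbon, the charge on C5 at the transition state of the cis lactone path, 0.21 e, is more positive than that at the transition state of the trans lactone path, 0.18 e. At the central ketene carbon, the charge on C6 at the transition state of the cis lactone path, 0.44 e, and that at the transition state of the trans lactone path, 0.43 e, are about the same.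

Past the transition states come the two product sides: the reaction energy in electronic energy between the separate, relaxed molecules of the two sides at ωB97M-V/def2-TZVP//B3LYP-D3(BJ)/def2-SVP in the gas phase on the cis lactone path, -32.3 kcal/mol, and that on the trans lactone path, -32.1 kcal/mol, are about the same. Finally, the same two paths again, with the barriers from the geometry calculation: the barrier in electronic energy above the separated molecules at B3LYP-D3(BJ)/def2-SVP in the gas phase on the cis lactone path, 18.4 kcal/mol, is higher than that on the trans lactone path, 16.4 kcal/mol.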